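In this case the forecaster saw the drawn structures, the bonds that change, the level and the medium, and it saw no calculated number. The shape of the transition state and the energy needed to reach it lay outside that view.

The step is drawn as `C[Si](C)(C)O[C@H:6]1[CH2:8][CH2:7][C:9]1=O>>C[Si](C)(C)O[CH:6]=[CH2:8].O=[C:9]=[CH2:7]`. The step drawn here, read from left to right, is a [2+2] cycloreversion of a cyclobutanone to a ketene and an alkene.

On the left side, the four-membered ring runs through C6, C8, C7 and C9 and back to C6. C6 carries a hydrogen and the trimethylsilyloxy group, C9 is the carbonyl carbon, and C7 and C8 are methylene carbons. Across the arrow, the ring bonds C7-C8 and C6-C9 break. C8-C6 rises to a double bond in `C=CO[Si](C)(C)C`, and C7-C9 rises to a double bond in `C=C=O`. Two questions arise from the drawing: how high the barrier lies, and how the two breaking bonds divide the work.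

The forecaster reasoned that the ring could part only through a twisted geometry. It thought that such a route should make the step costly. The forecaster assumed that the fragmentation would be endothermic, and it argued that this should add to the cost. The forecaster expected the siloxy group to bring the barrier below that of an unsubstituted cyclobutanone because the alkene product should gain from conjugation of the oxygen lone pair with the forming double bond. That gain should be felt in part at the transition state.

For the bonds, the forecaster reasoned that the siloxy oxygen on C6 could donate a lone pair into a developing electron-deficient centre. It argued that the carbonyl at C9 should accommodate developing electron density or radical character. To the forecaster, cleaving C6-C9 would therefore give a stabilized, polarized pair of ends. It mistakenly inferred that C7-C8 would lack such help between what it took for two plain methylene carbons; in fact C7 is alpha to the carbonyl, which can stabilize negative charge or radical character there. The forecaster concluded that C6-C9 should be the more stretched bond at the transition state and that C7-C8 should be the less stretched one. The forecaster judged that the endothermic direction and the partly formed double bonds should put the transition state in the central region.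

The calculation can now speak to each item in turn. Barriers are counted from the reactant at its lowest located minimum; unless something else is named they are given in electronic energy, in the gas phase, at M06-2X/def2-TZVP//B3LYP-D3(BJ)/def2-SVP. For the step as a whole the calculation has a reaction energy in electronic energy between the separate, relaxed molecules of the two sides at M06-2X/def2-TZVP//B3LYP-D3(BJ)/def2-SVP in the gas phase that comes to 21.6 kcal/mol. The climb from the ring to the transition state comes out as a 55.7 kcal/mol barrier in electronic energy above the reactant at its lowest located minimum at M06-2X/def2-TZVP//B3LYP-D3(BJ)/def2-SVP in the gas phase. The blind forecast of 52.0 kcal/mol for the barrier in electronic energy above the reactant at its lowest located minimum at M06-2X/def2-TZVP//B3LYP-D3(BJ)/def2-SVP in the gas phase lies 3.7 kcal/mol under the calculated value.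

The geometry begins with the two ring bonds. The reactant end of the path has a C7-C8 distance of 1.55 Å at the reactant end of the path and a C6-C9 distance of 1.54 Å. The optimised structure of the saddle region has a C7-C8 distance of 2.43 Å at the transition state. The forecast of 1.90 Å for C7-C8 is 0.53 Å shorter than the calculated value. The companion bond in the ring shows a C6-C9 distance of 1.73 Å. The forecast of 2.30 Å for C6-C9 is 0.57 Å longer than the calculated value.

The electronic side of the same structure comes next. By bond order is meant the Wiberg bond order in the IAO basis, by charge the IAO charge, at B3LYP-D3(BJ)/def2-SVP. The two ring bonds under cleavage appear as C7-C8 with a bond order of 0.36 at the transition state and C6-C9 with a bond order of 0.62. The two bonds bound for double-bond order appear as C7-C9 with a bond order of 1.39 and C8-C6 with a bond order of 1.18.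

Charges are best read in pairs, each atom at both places on the path. For the oxygen-bearing carbon the pair is 0.05 e on C6 at the reactant end of the path and 0.08 e on C6 at the transition state. For the carbonyl carbon it is 0.36 e on C9 at the reactant end of the path and 0.31 e on C9 at the transition state. The methylene carbon joined to the carbonyl carbon has -0.31 e on C7 at the reactant end of the path and -0.37 e on C7 at the transition state. Its methylene neighbour has -0.26 e on C8 at the reactant end of the path and -0.18 e on C8 at the transition state.

The last matter is how far the breaking bonds have travelled. C7-C8 has covered 64% of the way to its product bond order, and C6-C9 has covered 33% of the way to its product bond order. Along the path C6-C9 lags behind C7-C8. The saddle point carries a synchronicity of 0.68 at the transition state. The path has a single stage. The two breaking bonds have made 49% of their change in bond order on average at the transition state. The blind forecast that the transition state would be central holds: the saddle point is central.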